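The bonds that have to be made in `CC[C:6]#[N+:2][O-:4].CSC1=CC(=O)[CH:9]=[CH:7]C1=O>>CC[C:6]1=[N:2][O:4][C@@H:9]2C(=O)C=C(SC)C(=O)[C@H:7]12` are C6-C7 and O4-C9. No bond is drawn as broken outright: C7-C9 drops to a single bond, and C6-N2, drawn triple on the left, stands double on the right.

As drawn, from left to right, this step is a 1,3-dipolar cycloaddition of a nitrile oxide to an alkene.

Consider the two partners as drawn. In `CC[C:6]#[N+:2][O-:4]`, C6 carries the ethyl group and is tied to N2, which bears the formal positive charge, while O4, bound to N2, bears the formal negative one. In `CSC1=CC(=O)[CH:9]=[CH:7]C1=O`, a six-membered ring holds two carbonyl groups and a methylthio group, and C7 and C9 are the two ring carbons joined by the ring double bond that carries no sulfur. The sulfur group stands on the ring carbon next to the carbonyl carbon bound to C7. Three atoms of one partner, C6, N2 and O4, thus meet two atoms of the other, C7 and C9. In `CC[C:6]1=[N:2][O:4][C@@H:9]2C(=O)C=C(SC)C(=O)[C@H:7]12` a ring of five atoms is fused to the six-membered ring, and the formal charges are gone. N2 is now bound to C6 by a double bond and to O4 by a single one, and O4 is bound to both N2 and C9. C7 and C9 each keep their hydrogen and are drawn with a defined configuration. The two carbonyl groups and the double bond bearing sulfur are drawn unchanged.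

The path itself comes next. The setting, unless another is named: electronic energy, B3LYP-D3(BJ)/def2-SVP, the gas phase, with a barrier measured from the complex of the two partners. By bond order is meant the Wiberg bond order in the IAO basis.

Take the pairs C6 with C7 and O4 with C9: at 4% of the stretch of the path in which the bonds change, the electronic energy at B3LYP-D3(BJ)/def2-SVP in the gas phase is 6.1 kcal/mol above the complex of the two partners, with C6-C7 at 2.60 Å (bond order 0.05), O4-C9 at 2.51 Å (0.07).

Where does the transition state lie? The transition state comes at 41% of the stretch of the path in which the bonds change.

How high does that saddle point stand? The calculation gives a 13.5 kcal/mol barrier at B3LYP-D3(BJ)/def2-SVP in the gas phase, in electronic energy, above the complex of the two partners. Right beside it comes a 15.3 kcal/mol barrier at ωB97M-V/def2-TZVP//B3LYP-D3(BJ)/def2-SVP in the gas phase, in electronic energy, above the complex of the two partners.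

How far have the two forming bonds come at that saddle point? At the transition state the two forming bonds stand, on average, at 31% of their change in bond order; under 40% counts as early and over 60% as late, so it is early; the per cent of the stretch measures something else, the place on the way.

The path has a single stage.

What stands at C6-C7 and O4-C9 once the saddle point is passed? At 51% of the stretch of the path in which the bonds change, the electronic energy at B3LYP-D3(BJ)/def2-SVP in the gas phase is 12.3 kcal/mol above the complex of the two partners, with C6-C7 at 2.04 Å (bond order 0.46), O4-C9 at 2.10 Å (0.38).

The point at 51% of that stretch is not the path's end: its energy stands 35.1 kcal/mol above the minimum at the product end of the path. Computed for the whole step is a -22.8 kcal/mol reaction energy at B3LYP-D3(BJ)/def2-SVP in the gas phase, in electronic energy, between the minima at the two ends of the path. On the same geometries the more reliable ωB97M-V/def2-TZVP gives this step a reaction energy of -32.3 kcal/mol.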